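Start with what the drawing shows. In the reactant `[CH3:9][C:6](O)([OH:8])[O:3][C:5](N)=[O:1]` two carbons are joined through the bridging oxygen O3. On one side sits C5, which carries an amino group and a double bond to O1. On the other side sits C6, which carries the methyl carbon C9, a spectator hydroxyl group, and a second hydroxyl group made of O8 and H8. In the product `CC(N)(O)OC(=O)O` the methyl group has crossed the bridge. The labelled reaction is `N[C:5](=[O:1])[O:3][C:6](O)([OH:8])[CH3:9]>>N[C:5]([OH:1])([O:3][C:6](O)=[O:8])[CH3:9]`. Read bond by bond: C6-C9 breaks and C9-C5 forms. O8-H8 breaks and O1-H8 forms. On paper C5-O1 drops to a single bond, and C6-O8 rises to a double bond. The atoms O1, C5, O3, C6, O8 and H8 can be traced as a loop in the drawing, with the methyl carbon spanning C6 and C5 across it.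

What would one make of this without any calculation? The forecaster reasoned that moving a saturated carbon between two carbons across a bridge should be costly. It thought that a methyl group could not spread the bonding in a bridged arrangement, so that both partial bonds would be long. The forecaster judged the departing end to be helped by the oxygens around C6, while it thought the receiving carbon would be dulled by its amino group and by O3. From this it expected a high barrier. For the sequence the forecaster argued from charge: O1 should turn basic only once the methyl carbon attaches to C5, and the hydroxyl group at O8 should turn acidic only once the new carbonyl is in place. The carbon shift was therefore expected to go ahead of the proton, with the proton hopping across in a separate phase of the descent, which would give two stages. With the carbon bonds expected to be midway at the saddle and the proton still in place, the forecaster pictured a central transition state.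

Now to the computed path. Two conventions apply throughout: unless something else is named, an energy here is an electronic energy at B3LYP-D3(BJ)/def2-SVP in the gas phase, and a barrier is counted from the minimum at the reactant end of the path; and by bond order is meant the Wiberg bond order in the IAO basis, by charge the IAO charge.

The place to look at the reactant end is the proton and its two oxygens, alongside the methyl carbon and its two carbons. In the calculation, at 2% of the stretch of the path in which the bonds change the electronic energy at B3LYP-D3(BJ)/def2-SVP in the gas phase is 22.2 kcal/mol above the minimum at the reactant end of the path, with C9-C5 at 2.54 Å (bond order 0.00), O1-H8 at 1.57 Å (0.16), C6-C9 at 1.59 Å (0.95), O8-H8 at 1.00 Å (0.69).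

From here the thing to watch is which pair of bonds responds, the two to H8 or the two to C9. For the proton pair, O8-H8 reaches half of its change at 17% of the stretch of the path in which the bonds change, and O1-H8 reaches half of its change at 18% of that stretch. For the old bond to the methyl carbon, along the path C6-C9 lags behind O8-H8. On the sequence of the two new bonds, the blind forecast that C9-C5 would change before O1-H8 along the path does not hold: along the path O1-H8 changes before C9-C5.

Where does the top of the path lie? The computed profile shows that the transition state comes at 61% of the stretch of the path in which the bonds change. The reacting atoms form a ring of six atoms there. With an eye on all four bonds at this summit, at 61% of the stretch of the path in which the bonds change the electronic energy at B3LYP-D3(BJ)/def2-SVP in the gas phase is 78.7 kcal/mol above the minimum at the reactant end of the path, with C9-C5 at 2.23 Å (bond order 0.29), O1-H8 at 1.01 Å (0.69), C6-C9 at 2.12 Å (0.37), O8-H8 at 1.67 Å (0.14). The blind forecast that the transition state would be central does not hold: judged by how far the bond changes have come, the transition state is late. As for the number of phases, the forecast that the path would run in two stages does not hold: the path has a single stage.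

That leaves the height. The path itself has a barrier in electronic energy above the minimum at the reactant end of the path at B3LYP-D3(BJ)/def2-SVP in the gas phase that comes to 78.7 kcal/mol. A single-point check on the same geometries yields a barrier in electronic energy above the minimum at the reactant end of the path at ωB97M-V/def2-TZVP//B3LYP-D3(BJ)/def2-SVP in the gas phase that comes to 80.8 kcal/mol. Concerning the height, the blind forecast of 50.0 kcal/mol for the barrier in electronic energy above the minimum at the reactant end of the path at B3LYP-D3(BJ)/def2-SVP in the gas phase was 28.7 kcal/mol too low.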